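Start with what the drawing shows. Partner A is `CC[C:8]#[N+:9][O-:3]`, which bears O3, C8 and N9, and partner B is `[CH2:2]=[C:7](C)CC`, which bears C2 and C7. In `CC[C:8]#[N+:9][O-:3]` an ethyl group sits on C8, which is triply bonded to N9, and N9 carries the terminal oxygen O3 with its formal negative charge. In `[CH2:2]=[C:7](C)CC` the alkene carbon C7 bears a methyl and an ethyl group, while C2 is a plain methylene end. To reach `CC[C:8]1=[N:9][O:3][CH2:2][C@:7]1(C)CC` two new bonds are needed: C8-C7 forms and O3-C2 forms. C7 then carries four carbon substituents, and the product ring has five members. The drawn triple bond C8-N9 drops to a double bond, and C7-C2 drops to a single bond.

What would one expect from this alone? The forecaster reasoned that the carbon end of partner A must here bond to the fully substituted alkene carbon, and it thought this orientation to be the disfavoured one. It expected the groups around that carbon to push the barrier above what it assumed for simple alkenes. The forecaster argued that oxygen, meeting the open methylene end, should be further along at the saddle point. The carbon-carbon contact was expected to remain the longer of the two.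

Now the geometry. The reacting atoms form a ring of five atoms at the saddle point, and the optimised structure has C8-C7 at 2.22 Å and O3-C2 at 2.28 Å at the transition state. For the carbon-carbon contact, the forecast of 2.40 Å for C8-C7 came out 0.18 Å too long. The forecast of 2.05 Å for O3-C2 came out 0.23 Å too short.

How far has each bond come? A word on definitions: the bond orders are of Wiberg's kind, in the IAO basis and the charges are IAO charges, at B3LYP-D3(BJ)/def2-SVP. By that count C8-C7 has covered 31% of the way to its product bond order at the transition state, and O3-C2 has covered 26% of the way to its product bond order. Side by side, the bond order of C8-C7 at the transition state, 0.30, and that of O3-C2, 0.25, are about the same. On the question of which bond is further on, the blind forecast that O3-C2 would be further along than C8-C7 at the transition state stays open: the calculation does not settle it. As for its place between the two ends, the transition state is early, and the path runs in one stage.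

What does it cost to bend each partner into shape? The convention comes in here: unless something else is named, an energy here is an electronic energy at ωB97M-V/def2-TZVP on geometries from B3LYP-D3(BJ)/def2-SVP in the gas phase, and a barrier is counted from the separated molecules. In the split of the barrier, the 20.1 kcal/mol of electronic energy to distort partner A, the 7.5 kcal/mol of electronic energy to distort partner B and the electronic interaction energy of -14.4 kcal/mol between them add up to the barrier of 13.2 kcal/mol in electronic energy above the separated molecules at B3LYP-D3(BJ)/def2-SVP in the gas phase.

How high is the climb itself? The calculation finds a barrier in electronic energy above the separated molecules at ωB97M-V/def2-TZVP//B3LYP-D3(BJ)/def2-SVP in the gas phase that comes to 18.0 kcal/mol. The step ends with a -47.1 kcal/mol reaction energy in electronic energy between the separate, relaxed molecules of the two sides at ωB97M-V/def2-TZVP//B3LYP-D3(BJ)/def2-SVP in the gas phase. Regarding the height, the blind forecast of 17.0 kcal/mol for the barrier in electronic energy above the separated molecules at ωB97M-V/def2-TZVP//B3LYP-D3(BJ)/def2-SVP in the gas phase came out 1.0 kcal/mol too low, which counts as a hit.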